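`C[C:6]1=[N:9]N[C:8](=O)[NH:1]C1`

Student: How high is the barrier of this ring contraction, and how does the number move when the level of theory changes?

Tutor: Begin with the ring in which the bonds change. At the saddle point the reacting atoms N1, C6, N9 and C8 form a ring of four atoms, and every bond that changes runs between these atoms. Now read the structures. The reactant `C[C:6]1=[N:9]N[C:8](=O)[NH:1]C1` is a ring of six atoms. In it C6 carries a methyl group and is drawn with a double bond to N9. The carbonyl carbon C8 sits between N1 and the nitrogen next to N9, and a methylene group links N1 back to C6. The product `C[C:6]1([N:9]2N[C:8]2=O)C[NH:1]1` holds two rings of three atoms each. To get there, N1-C8 breaks, and N1-C6 forms, which closes a ring of N1, C6 and the methylene carbon. Also C8-N9 forms, which closes the other ring, made of C8, N9 and the neighbouring nitrogen. C6-N9 drops to a single bond and is what still joins the two small rings.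

So two bonds are made, one is given up and one double bond is given up, all in the same step. How high is the saddle point above the reactant? What does the product cost against the reactant? And how do these numbers move from one level to another?

A convention comes before any energy: unless something else is named, an energy here is an electronic energy at B3LYP-D3(BJ)/def2-SVP in the gas phase, and a barrier is counted from the minimum at the reactant end of the path. That is also the level at which the saddle point and the minima on both sides were optimised; the other levels are single points on those geometries.

For the climb, the calculation gives a barrier of 107.8 kcal/mol in electronic energy above the minimum at the reactant end of the path at B3LYP-D3(BJ)/def2-SVP in the gas phase. For the product against the reactant it gives a reaction energy in electronic energy between the minima at the two ends of the path at B3LYP-D3(BJ)/def2-SVP in the gas phase that comes to 76.7 kcal/mol.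

Next, take the dispersion term away. The calculation then gives a barrier of 107.7 kcal/mol in electronic energy above the minimum at the reactant end of the path at B3LYP/def2-SVP//B3LYP-D3(BJ)/def2-SVP in the gas phase, and beside it stands a reaction energy in electronic energy between the minima at the two ends of the path at B3LYP/def2-SVP//B3LYP-D3(BJ)/def2-SVP in the gas phase that comes to 76.0 kcal/mol. As for the size of that term, at B3LYP-D3(BJ)/def2-SVP, in electronic energy, the D3(BJ) dispersion term moves the barrier, counted from the minimum at the reactant end of the path, by 0.2 kcal/mol, which counts as about the same.

Then comes the third level, for which the calculation gives a barrier of 99.8 kcal/mol in electronic energy above the minimum at the reactant end of the path at ωB97M-V/def2-TZVP//B3LYP-D3(BJ)/def2-SVP in the gas phase. With it goes a reaction energy in electronic energy between the minima at the two ends of the path at ωB97M-V/def2-TZVP//B3LYP-D3(BJ)/def2-SVP in the gas phase that comes to 69.4 kcal/mol. For the barrier, the calculation finds that going from B3LYP-D3(BJ)/def2-SVP to ωB97M-V/def2-TZVP//B3LYP-D3(BJ)/def2-SVP, in electronic energy in the gas phase, lowers the barrier, counted from the minimum at the reactant end of the path, by 8.0 kcal/mol.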